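A forecaster looking at this step has the drawn structures and nothing of the calculation: no energy, no length, no bond order. The step as drawn is `CCOc1cccc(-[c:7]2[n:3][s:5][c:4](=O)[o:9]2)c1>>CCOc1cccc([C:7]#[N+:3][S-:5])c1.O=[C:4]=[O:9]`. The reactant carries a five-membered ring. That ring runs from C7 through N3, S5 and C4 to O9 and closes back on C7. C7 bears the ethoxyphenyl group and C4 bears the carbonyl oxygen. Two bonds break, C7-O9 and S5-C4. On the product side C7 carries a triple bond to N3, and C4 and O9 leave as carbon dioxide.

As drawn, from left to right, this step is a loss of carbon dioxide from a 1,3,4-oxathiazol-2-one to a nitrile sulfide.

What could be reasoned from that alone? The forecaster thought that the ethoxyphenyl group would spread the developing dipole and bring the barrier down somewhat. The forecaster reasoned that S5-C4 would stretch further, because it would be the weaker and longer bond to begin with. It reasoned that conjugation with the ring nitrogen would hold C7-O9 back. The forecaster concluded that the saddle point would lie late, because the nitrile sulfide would be a high-energy, reactive species.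

Three questions then go to the calculation: how high the saddle point stands, how long the two breaking bonds are there, and how far along the path it lies. Before any height can be weighed, the terms must be fixed: the level is ωB97M-V/def2-TZVP//B3LYP-D3(BJ)/def2-SVP in the gas phase and the energies are given in electronic energy, unless something else is named; a barrier is counted from the reactant at its lowest located minimum.

A climb needs its far end as well, and the calculation places that end with a reaction energy in electronic energy between the separate, relaxed molecules of the two sides at ωB97M-V/def2-TZVP//B3LYP-D3(BJ)/def2-SVP in the gas phase that comes to 20.9 kcal/mol. Does the height of the saddle point hang on the choice of method? On the geometries optimised at B3LYP-D3(BJ)/def2-SVP, the saddle point's and those of the minima on both sides, the barrier in electronic energy above the reactant at its lowest located minimum in the gas phase comes to 33.1 kcal/mol at B3LYP-D3(BJ)/def2-SVP, 33.5 kcal/mol at B3LYP-D3(BJ)/6-31G(d), 37.2 kcal/mol at M06-2X/6-311+G(d,p), 39.4 kcal/mol at M06-2X/def2-TZVP and 40.3 kcal/mol at ωB97M-V/def2-TZVP. The blind forecast of 33.0 kcal/mol for the barrier in electronic energy above the reactant at its lowest located minimum at ωB97M-V/def2-TZVP//B3LYP-D3(BJ)/def2-SVP in the gas phase was 7.3 kcal/mol too low.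

Now the geometry, one bond at a time. The ring starts with C7-O9 measuring 1.37 Å at the reactant end of the path. The optimised saddle structure has C7-O9 measuring 2.06 Å at the transition state. The forecast of 1.95 Å for C7-O9 was 0.11 Å too short, which counts as a hit. The sulfur side of the ring starts with S5-C4 measuring 1.79 Å at the reactant end of the path. Its partner in the saddle structure is S5-C4 measuring 2.16 Å at the transition state. The forecast of 2.25 Å for S5-C4 was 0.09 Å too long, which counts as a hit.

Lengths alone leave a sceptic asking what the electrons have done. For that question, charges are IAO charges and bond orders are Wiberg bond orders in the IAO basis, at B3LYP-D3(BJ)/def2-SVP. The two breaking bonds show a bond order of 0.27 for C7-O9 at the transition state and a bond order of 0.55 for S5-C4. The two remaining bonds on the list show a bond order of 2.23 for C7-N3 and a bond order of 1.53 for C4-O9. Which atoms carry the change in charge? The path has 0.35 e on S5 at the reactant end of the path, and then 0.12 e on S5 at the transition state. Oxygen has -0.30 e on O9 at the reactant end of the path, and then -0.45 e on O9 at the transition state.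

What remains is the position of the saddle point on the path. The path runs in one stage. C7-O9 has covered 74% of the way to its product bond order at the transition state, and S5-C4 has covered 48% of the way to its product bond order. Along the path S5-C4 lags behind C7-O9. The blind forecast that S5-C4 would stretch further, with C7-O9 held back, does not hold. On average the two breaking bonds stand at 61% of their change in bond order at the transition state. The blind forecast that the transition state would be late holds: the saddle point is late.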